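The first thought on seeing `CC(C)[C@:9]12[CH:5]=[CH:11][C@H:10]([CH2:8][CH2:4]1)[C:2](C#N)=[C:7]2C#N>>CC(C)[c:9]1[cH:5][cH:11][cH:10][c:2](C#N)[c:7]1C#N.[CH2:8]=[CH2:4]` would be of the bridge that has to leave. As drawn, from left to right, this step is a retro-Diels-Alder loss of an alkene from a bicyclooctadiene to an arene. In the reactant, C9 and C10 are the two bridgeheads. C9 carries the isopropyl group and is bonded to C5, C7 and C4. C10 carries a hydrogen and is bonded to C11, C2 and C8. C8 and C4 make up the saturated two-carbon bridge. C5 and C11 share one double bond, and C2 and C7, each with a cyano group, share the other. C9-C4 and C10-C8 break, C8 and C4 leave as ethylene, and the six carbons C9, C5, C11, C10, C2 and C7 remain as the ring of the arene.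

What can be said before any calculation? The forecaster reasoned that the new arene would make the step strongly exergonic. It concluded that the transition state should be early. The forecaster expected the two bridgeheads to differ. It reasoned that the alkyl group and the neighbouring cyano-bearing carbon should stabilize a partial radical or charge character developing at C9. It expected C9-C4 to be the longer bond at the transition state and C10-C8 to trail a little. The forecaster thought the two cyano groups should lower the barrier relative to an unsubstituted parent.

An energy means little until its convention is fixed. Energies are given in free energy (low modes after Grimme, 1 M) at M06-2X/def2-TZVP//B3LYP-D3(BJ)/def2-SVP in the gas phase, unless something else is named, and a barrier is counted from the minimum at the reactant end of the path. How high, then, is the step? The calculation gives a 28.7 kcal/mol barrier in free energy (low modes after Grimme, 1 M) above the minimum at the reactant end of the path at M06-2X/def2-TZVP//B3LYP-D3(BJ)/def2-SVP in the gas phase. The blind forecast of 31.0 kcal/mol for the barrier in free energy (low modes after Grimme, 1 M) above the minimum at the reactant end of the path at M06-2X/def2-TZVP//B3LYP-D3(BJ)/def2-SVP in the gas phase was 2.3 kcal/mol too high. And what does the step yield overall? The whole step comes with a reaction energy in free energy (low modes after Grimme, 1 M) between the minima at the two ends of the path at M06-2X/def2-TZVP//B3LYP-D3(BJ)/def2-SVP in the gas phase that comes to -9.4 kcal/mol.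

Is there one barrier on the path? The optimised saddle point has a single imaginary frequency of 535i cm-1, and the path runs in one stage. Which distances belong to that saddle point? At the bridgehead with the isopropyl group, the structures have a C9-C4 distance of 1.58 Å at the reactant end of the path and a C9-C4 distance of 2.15 Å at the transition state. The forecast of 2.27 Å for C9-C4 was 0.12 Å too long, which counts as a hit. The bridgehead with the hydrogen has a C10-C8 distance of 1.57 Å at the reactant end of the path and a C10-C8 distance of 2.06 Å at the transition state. The forecast of 2.15 Å for C10-C8 was 0.09 Å too long, which counts as a hit. C9-C4 at the transition state, 2.15 Å, is longer than C10-C8, 2.06 Å. Of the stretching of the two breaking bonds in the imaginary mode, C9-C4 makes up 40%.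

A distance leaves open how much of a bond survives, and that needs a bond order. Charges are IAO charges and bond orders are Wiberg bond orders in the IAO basis, at B3LYP-D3(BJ)/def2-SVP. The bond order of C9-C4 at the transition state, 0.44, and that of C10-C8, 0.49, are about the same. What has the departing bridge reached by then? The calculation reports a C8-C4 bond order of 1.42 at the transition state. And the ring that remains? Around C9 there stand a C9-C5 bond order of 1.19 and a C9-C7 bond order of 1.15. Around C10 there stand a C11-C10 bond order of 1.19 and a C10-C2 bond order of 1.16. The two drawn double bonds show a C5-C11 bond order of 1.68 and a C2-C7 bond order of 1.47.

How far has each breaking bond come? C9-C4 stands at 53% of its change in bond order, and C10-C8 stands at 49% of its change in bond order. The two breaking bonds have made 51% of their change in bond order on average. C9-C4 and C10-C8 are about equally far along at the transition state. The blind forecast that the transition state would be early does not hold: this is a central transition state.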